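`[cH:8]1[cH:7][cH:11][n:6][n:10][cH:5]1.C/[CH:9]=[CH:1]/C>>C[C@H:9]1[C@@H:11]2[CH:7]=[CH:8][C@@H:5]([N:10]=[N:6]2)[C@@H:1]1C`

`[cH:8]1[cH:7][cH:11][n:6][n:10][cH:5]1.C/[CH:9]=[CH:1]/CO>>C[C@@H:9]1[C@@H:11]2[CH:7]=[CH:8][C@@H:5]([N:10]=[N:6]2)[C@H:1]1CO`

The pair shown is made of two reactions of a single class: each time, from left to right as drawn, a Diels-Alder reaction of an azine with an alkene or allene.

One group separates the two drawings: C1 of the alkene carries a methyl group in the methyl member and a hydroxymethyl group in the hydroxymethyl member. On the left-hand side of each reaction stand two separate molecules: the six-membered azine, with N6 and N10 as neighbours in the ring, and an alkene with its double bond between C9 and C1 and a methyl group on C9. On the right-hand side stands one molecule, a bicycle with C11 and C5 as bridgeheads, linked by three bridges: N6 and N10, C7 and C8, C9 and C1. The right-hand side has two bonds that the left-hand side has not: C11-C9 forms and joins ring to alkene at one end, and C5-C1 forms and joins them at the other. No pair of atoms bonded on the left is parted on the right; what goes is bond order. C9-C1 drops to a single bond. In the ring, C11-N6, N10-C5, C7-C11 and C8-C5 each drop to a single bond, while N6-N10 rises to a double bond and C8-C7 rises to a double bond. The changed group sits directly on C1, an atom whose bonds change, on both sides: on an alkene carbon at the left, on a bridge carbon bonded to C5 at the right. In the hydroxymethyl member, its oxygen stands one carbon away from C1.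

Two reaction energies within 1.0 kcal/mol of each other are too close to call; otherwise the more negative one is named as the lower; the four reaction energies are electronic energies, computed for the gas phase; at neither level is a structure relaxed again: reactants and products stand as optimised at B3LYP-D3(BJ)/def2-SVP; one definition serves both members: right-hand side less left-hand side, taken between the separate, relaxed molecules of the two sides.

The methyl member has a reaction energy of 1.9 kcal/mol at B3LYP/def2-SVP, the hydroxymethyl member one of -0.9 kcal/mol; the difference comes to 2.8 kcal/mol, and the lower value belongs to the hydroxymethyl member.

At B3LYP-D3(BJ)/def2-SVP the methyl member shows a reaction energy of -7.6 kcal/mol, the hydroxymethyl member one of -11.2 kcal/mol; the hydroxymethyl member's reaction energy is the lower of the two, by 3.6 kcal/mol.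

On paper, the hydroxymethyl member's reaction forwards and the methyl member's backwards add up to an exchange, whose energy is the hydroxymethyl member's reaction energy less the methyl member's.

Between B3LYP/def2-SVP and B3LYP-D3(BJ)/def2-SVP the shifts in reaction energy are -9.5 kcal/mol for the methyl member, -10.3 kcal/mol for the hydroxymethyl member: the difference goes from -2.8 kcal/mol to -3.6 kcal/mol, a change of 0.8 kcal/mol.

Within the class (319 counted pairs from 277 reactions), the median shift of a reaction energy is 10.3 kcal/mol in size, the median change of a difference 1.0 kcal/mol; eight in ten differences change by 2.0 kcal/mol or less; for the 261 pairs that can be ranked at B3LYP/def2-SVP, the ranking at B3LYP-D3(BJ)/def2-SVP is the same in 209, reversed in 1 and too close to call in 51; this pair is one of the pairs counted for the class.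

In the case of one more pair from this class, the difference at B3LYP/def2-SVP is kept as the estimate at B3LYP-D3(BJ)/def2-SVP, with 2.0 kcal/mol either way covering eight cases out of ten; in 209 of the 261 ranked pairs the lower member stays the same; a difference changes by 1.0 kcal/mol in the median, a reaction energy on its own shifts by 10.3 kcal/mol: at least twice as much; the counts compare one setting with the other and give no verdict on either level.

The rule, applied to this pair, misses by 0.8 kcal/mol, within the 2.0 kcal/mol allowed; and the hydroxymethyl member keeps the lower reaction energy from B3LYP/def2-SVP to B3LYP-D3(BJ)/def2-SVP.

How often such an estimate holds was counted on some computed cases of the class; for further cases it may hold less often.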